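Notes to self on the acyl shift, starting at the reactant end with every bond still as drawn. The reactant is `C[C:3](=O)[O:6]/[CH:5]=[CH:7]/N`. An acetyl group hangs on O6 through its carbonyl carbon C3. O6 is bonded to C5, C5 is double-bonded to C7, and C7 carries the amino group. The product is `C[C:3](=O)[CH:7](N)[CH:5]=[O:6]`. There the acetyl carbon C3 is attached to C7, which still carries the amino group, and C5 with O6 has become an aldehyde.

Bookkeeping from the two drawings. C3-O6 breaks. C3-C7 forms. C5-O6 rises to a double bond. C5-C7 drops to a single bond. The acetyl group moves from the oxygen end to the carbon end of the O6, C5, C7 chain, and the reacting atoms C3, O6, C5 and C7 form a ring of four atoms at the transition state.

Questions to carry along the path. Where do C3 and its two partners stand at the start of the stretch in which the bonds change, and what is the energy there? Where in that stretch does the transition state lie? Do the breaking bond and the forming bond change together or one after the other? How high is the barrier? Where do things stand at the product end of the stretch?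

Conventions, so I do not mix things up when I reread this: bond orders are Wiberg bond orders in the IAO basis and charges are IAO charges. Also, the level is B3LYP-D3(BJ)/def2-SVP in the gas phase and the energies are given in electronic energy, unless something else is named; a barrier is counted from the minimum at the reactant end of the path.

Start of the stretch. The thing to look at is the acetyl carbon, namely its distance to the oxygen that holds it and its distance to the carbon it is heading for. In the calculation, at 1% of the stretch of the path in which the bonds change the electronic energy at B3LYP-D3(BJ)/def2-SVP in the gas phase is 20.9 kcal/mol above the minimum at the reactant end of the path, with C3-C7 at 2.78 Å (bond order 0.01), C3-O6 at 1.39 Å (0.94).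

Next thing to look at is the top of the path and its place in the stretch. According to the computed path, the transition state lies at 43% of the stretch of the path in which the bonds change. By the bond changes, judged by how far the bond changes have come, the transition state is central.

Now the sequence of the two bonds at C3. The computed bond orders say that along the path C3-C7 lags behind C3-O6. To pin this to positions on the path: C3-O6 is half changed at 31% of the stretch of the path in which the bonds change, and C3-C7 is half changed at 78% of that stretch.

Height of the climb. The saddle point gives a 55.3 kcal/mol barrier in electronic energy above the minimum at the reactant end of the path at B3LYP-D3(BJ)/def2-SVP in the gas phase. A single-point energy on the same geometries yields a 58.1 kcal/mol barrier in electronic energy above the minimum at the reactant end of the path at ωB97M-V/def2-TZVP//B3LYP-D3(BJ)/def2-SVP in the gas phase.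

Finally the product end of the stretch. Look again at C3 and its same two distances, now with C7 as the partner to watch and O6 as the one being left. For this end the calculation finds that at 99% of the stretch of the path in which the bonds change the electronic energy at B3LYP-D3(BJ)/def2-SVP in the gas phase is 20.1 kcal/mol above the minimum at the reactant end of the path, with C3-C7 at 1.65 Å (bond order 0.83), C3-O6 at 2.67 Å (0.02).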